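On the left side of `C/[N:4]=[CH:3]/[C:9](Br)=[C:8](/C)[CH3:7]>>C[NH:4]/[CH:3]=[C:9](/Br)[C:8](C)=[CH2:7]`, a methyl group sits on N4, a bromine sits on C9 and two methyl groups sit on C8. C3 carries one hydrogen and lies between N4 and C9. One of the two methyl groups on C8 is C7, and C7 carries H7. On the right, N4 carries the former H7 beside its methyl group, and C7 is a methylene end.

The step drawn here, read from left to right, is a [1,5] sigmatropic shift of hydrogen from a methyl group, cis to the imine carbon and facing the lone pair of nitrogen, to the nitrogen of a 1-azadiene, giving a dienamine.

H7-N4 forms and H7-C7 breaks. C3-N4 drops to a single bond and C8-C9 drops to a single bond, while C9-C3 rises to a double bond and C7-C8 rises to a double bond.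

From these structures the forecaster reasoned that the product should lie above the reactant. It reasoned that a fully substituted alkene would give way to a terminal one, and that an imine would give way to an enamine. The forecaster concluded that an uphill step should have its transition state displaced toward the product, so that the transition state would be late. It expected H7-C7 to change before H7-N4. The forecaster thought the moving hydrogen would have to span the ends of the chain, and it expected the barrier to come from that. The forecaster pictured a concerted passage over one saddle, with no intermediate.

Now the path. In what follows, unless something else is named, an energy here is an electronic energy at B3LYP-D3(BJ)/def2-SVP in the gas phase and a barrier is counted from the minimum at the reactant end of the path. The charges are IAO charges and the bond orders are of Wiberg's kind, in the IAO basis. The atom to watch is H7, between C7 and N4: 26% into the stretch of the path in which the bonds change, the electronic energy at B3LYP-D3(BJ)/def2-SVP in the gas phase stands at 15.6 kcal/mol above the minimum at the reactant end of the path; H7-N4 is 1.65 Å long (bond order 0.13), H7-C7 is 1.13 Å long (0.79).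

Where does the transition state lie? 47% of the stretch of the path in which the bonds change lies before the transition state. The blind forecast that the transition state would be late does not hold: judged by how far the bond changes have come at the transition state, 53% on average (under 40% early, over 60% late), the transition state is central; the per cent of the stretch says where it lies on the way, which is another measure.

How high is the transition state? The calculation gives a barrier that comes to 29.5 kcal/mol in electronic energy above the minimum at the reactant end of the path at ωB97M-V/def2-TZVP//B3LYP-D3(BJ)/def2-SVP in the gas phase. The path itself has a barrier that comes to 25.7 kcal/mol in electronic energy above the minimum at the reactant end of the path at B3LYP-D3(BJ)/def2-SVP in the gas phase. The blind forecast of 34.0 kcal/mol for the barrier in electronic energy above the minimum at the reactant end of the path at B3LYP-D3(BJ)/def2-SVP in the gas phase came out 8.3 kcal/mol too high.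

Do H7-C7 and H7-N4 change one after the other? At the transition state, H7-C7 and H7-N4 are about equally far along. H7-C7 has made half of its change by 45% of the stretch of the path in which the bonds change. H7-N4 has made half of its change by 47% of that stretch. On the sequence, the blind forecast that H7-C7 would change before H7-N4 along the path stays open: the calculation does not settle it.

How many stages does the path have? The forecast that the path would run in one stage holds: the path runs in one stage.

Then look again at H7, between N4 and C7: 99% into the stretch of the path in which the bonds change, the electronic energy at B3LYP-D3(BJ)/def2-SVP in the gas phase stands at 10.1 kcal/mol above the minimum at the reactant end of the path; H7-N4 is 1.02 Å long (bond order 0.83), H7-C7 is 1.94 Å long (0.05). The point at 99% of that stretch is not the path's end: its energy stands 6.8 kcal/mol above the minimum at the product end of the path. The step carries a 3.3 kcal/mol reaction energy in electronic energy between the minima at the two ends of the path at B3LYP-D3(BJ)/def2-SVP in the gas phase.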